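How high is the barrier of this step, and how far does it differ from one setting to another?

Let us start from the structures and read them slowly: `CC[C:8](=[O:2])/[CH:9]=[C:1](/C)[O:6][C:3](=O)c1ccncc1>>CC/[C:8]([O:2][C:3](=O)c1ccncc1)=[CH:9]/[C:1](C)=[O:6]`. On the left, C8 is a ketone carbon: it carries an ethyl group and a double bond to O2. Its neighbour C9 bears one hydrogen and a double bond to C1. C1 carries a methyl group and O6, and O6 is tied to C3, the carbonyl carbon of an ester. The other substituent on C3 is a pyridine ring, joined through the ring carbon across from the nitrogen. The double bond as drawn holds O6 and C8 on the same side, and the two oxygens are the ends of the chain O2, C8, C9, C1, O6.

Now look at the right side. C3, still bearing its pyridine ring, is attached to O2. O6 has lost the acyl group and is the ketone oxygen on C1, the carbon with the methyl group. C8, with the ethyl group, has become an enol ester carbon, double-bonded to C9. So the acyl group has passed from one end of the chain to the other, and the ketone and the enol ester have traded places. The pyridine ring, the ethyl group and the methyl group keep their bonds on both sides. What the drawings leave open is the cost of carrying C3 across, and that is a question for the calculation.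

Energies are electronic, at B3LYP-D3(BJ)/def2-SVP; the barrier is counted from the minimum at the reactant end of the path; each number in a solvent rests on single points at the gas-phase geometries and is set against the gas phase; 0.5 kcal/mol or less counts as about the same.

The calculation gives a barrier of 14.5 kcal/mol in the gas phase.

The conductor-like model lowers the barrier by 0.3 kcal/mol in acetonitrile and lowers it by 0.1 kcal/mol in toluene: both count as about the same as in the gas phase.

SMD lowers the barrier by 0.5 kcal/mol in acetonitrile and lowers it by 0.3 kcal/mol in toluene: both count as about the same as in the gas phase.

The conductor-like model and SMD lie within 0.5 kcal/mol of each other in the barrier, for each solvent.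

The charges are IAO charges.

The labelled atoms are the ketone oxygen O2 and its carbon C8, the central chain carbon C9, the enol carbon C1, the ester oxygen O6 and the acyl carbon C3; O2-C3 forms, O6-C3 breaks, C8-C9 and C1-O6 rise to double bonds, and O2-C8 and C9-C1 drop to single bonds.

At the transition state the labelled atoms bear about as much charge, signs aside, as at the reactant end of the path.

In every 100 steps computed alike whose labelled atoms bear about as much charge, signs aside, at the transition state, acetonitrile in the conductor-like model lowers the barrier in 46, raises it in 18 and leaves it about the same in 36: this step belongs to the 36 with about the same barrier; in SMD acetonitrile leaves this step's barrier about the same.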